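Start with the drawn reactant, `NN(C=O)NC=O`, labelled `N[N:1](N[CH:8]=[O:4])[CH:9]=O`. N1 is the middle nitrogen: it carries an amino group, a formyl group through C9, and a second nitrogen that bears the other formyl group, whose carbon is C8 and whose oxygen is O4. The product is `N[N:1]1N[CH:8]1[O:4][CH:9]=O`. Here N1, its neighbouring nitrogen and C8 make up a three-membered ring, and O4 hangs from C8 as the oxygen of a formate ester.

Reading one drawing against the other gives the bond changes. N1-C8 forms and closes the small ring. C9-O4 forms, which hands the formyl carbon over to the oxygen. N1-C9 breaks, releasing that formyl group from nitrogen. C8-O4 drops to a single bond. At the saddle point the reacting atoms N1, C8, O4 and C9 form a ring of four atoms.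

The saddle point and the minima on both sides of it were optimised at B3LYP-D3(BJ)/def2-SVP; every other level is a single point on those geometries. A word on conventions comes next: unless something else is named, an energy here is an electronic energy at B3LYP-D3(BJ)/def2-SVP in the gas phase, and a barrier is counted from the minimum at the reactant end of the path.

How high is the climb for this formyl shift with ring closure? How much does that number move when the level changes? What does the dispersion term alone do to it?

Take the dispersion term to begin with: at B3LYP-D3(BJ)/def2-SVP, in electronic energy, the D3(BJ) dispersion term moves the barrier, counted from the minimum at the reactant end of the path, by 0.3 kcal/mol, which counts as about the same. Next comes the change of level to the first of the two triple-zeta single points: going from B3LYP-D3(BJ)/def2-SVP to M06-2X/def2-TZVP//B3LYP-D3(BJ)/def2-SVP, in electronic energy in the gas phase, lowers the barrier, counted from the minimum at the reactant end of the path, by 5.9 kcal/mol. For the second of them, going from B3LYP-D3(BJ)/def2-SVP to ωB97M-V/def2-TZVP//B3LYP-D3(BJ)/def2-SVP, in electronic energy in the gas phase, lowers the barrier, counted from the minimum at the reactant end of the path, by 5.5 kcal/mol.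

Now the barriers themselves, in the same order of levels. The calculation finds that on the geometries optimised at B3LYP-D3(BJ)/def2-SVP, the saddle point's and those of the minima on both sides, the barrier in electronic energy above the minimum at the reactant end of the path in the gas phase comes to 70.9 kcal/mol at B3LYP-D3(BJ)/def2-SVP, 71.3 kcal/mol at B3LYP/def2-SVP, 65.0 kcal/mol at M06-2X/def2-TZVP and 65.4 kcal/mol at ωB97M-V/def2-TZVP.

That leaves the energy of the product against the reactant. At the geometry's own level the step has a reaction energy in electronic energy between the minima at the two ends of the path at B3LYP-D3(BJ)/def2-SVP in the gas phase that comes to 36.3 kcal/mol. With the dispersion term left out it has a reaction energy in electronic energy between the minima at the two ends of the path at B3LYP/def2-SVP//B3LYP-D3(BJ)/def2-SVP in the gas phase that comes to 35.8 kcal/mol. The third level yields a reaction energy in electronic energy between the minima at the two ends of the path at M06-2X/def2-TZVP//B3LYP-D3(BJ)/def2-SVP in the gas phase that comes to 28.3 kcal/mol. The fourth level closes the series with a reaction energy in electronic energy between the minima at the two ends of the path at ωB97M-V/def2-TZVP//B3LYP-D3(BJ)/def2-SVP in the gas phase that comes to 30.2 kcal/mol.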